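What can be read off the structures before any energy is asked for? The step as drawn is `C/[N+:7]([CH2-:8])=[CH:1]/[C:3](C)=[O:5].Br[C:9]#[CH:6]>>C[N:7]1[CH2:8][C:9](Br)=[CH:6][C@H:1]1[C:3](C)=[O:5]`. On the left, N7 carries a methyl group and stands between C8, a bare methylene end, and C1, which bears one hydrogen and an acetyl group through C3. In the other partner, C9 carries the bromine and C6 a hydrogen. Two bonds form, C1-C6 and C8-C9. The product holds a five-membered ring.

The step drawn here, read from left to right, is a 1,3-dipolar cycloaddition of an azomethine ylide to an alkyne.

The forecaster reasoned that the acetyl group would stabilise the ylide and raise the barrier. It thought that an alkyne should give a higher barrier than the analogous alkene because its reacting carbons would bend less easily. The forecaster expected the reaction to release energy because two sigma bonds would replace two pi bonds and the ylide would be a high-energy partner. It thought that the lost conjugation of the acetyl group would trim that gain slightly.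

What has to be fixed before a barrier means anything? Energies are given in electronic energy at ωB97M-V/def2-TZVP//B3LYP-D3(BJ)/def2-SVP in the gas phase and a barrier is counted from the separated molecules, unless something else is named.

How high is the saddle point on that footing? The calculation finds a 5.1 kcal/mol barrier at ωB97M-V/def2-TZVP//B3LYP-D3(BJ)/def2-SVP in the gas phase, in electronic energy, above the separated molecules. The blind forecast of 12.0 kcal/mol for the barrier in electronic energy above the separated molecules at ωB97M-V/def2-TZVP//B3LYP-D3(BJ)/def2-SVP in the gas phase came out 6.9 kcal/mol too high.

Is that number safe once the nuclei vibrate? Zero-point energy is the vibrational energy that every molecule retains in its lowest state. With that term the count becomes a 5.7 kcal/mol barrier at ωB97M-V/def2-TZVP//B3LYP-D3(BJ)/def2-SVP in the gas phase, in electronic energy with zero-point energy, above the separated molecules. Enthalpy brings a 5.4 kcal/mol barrier at ωB97M-V/def2-TZVP//B3LYP-D3(BJ)/def2-SVP in the gas phase, in enthalpy, above the separated molecules. Free energy comes next, with a 15.8 kcal/mol barrier at ωB97M-V/def2-TZVP//B3LYP-D3(BJ)/def2-SVP in the gas phase, in free energy (harmonic, 1 atm), above the separated molecules. What do the low modes do to this? Their treatment yields a 16.8 kcal/mol barrier at ωB97M-V/def2-TZVP//B3LYP-D3(BJ)/def2-SVP in the gas phase, in free energy (low modes after Grimme, 1 atm), above the separated molecules.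

The standard state remains to be asked about. The harmonic count then stands at a 13.9 kcal/mol barrier at ωB97M-V/def2-TZVP//B3LYP-D3(BJ)/def2-SVP in the gas phase, in free energy (harmonic, 1 M), above the separated molecules. The count after Grimme stands at a 14.9 kcal/mol barrier at ωB97M-V/def2-TZVP//B3LYP-D3(BJ)/def2-SVP in the gas phase, in free energy (low modes after Grimme, 1 M), above the separated molecules.

From where should the count begin? A second zero is the complex of the two partners, the minimum at the reactant end of the path. From there the saddle point stands at a 10.9 kcal/mol barrier at ωB97M-V/def2-TZVP//B3LYP-D3(BJ)/def2-SVP in the gas phase, in electronic energy, above the complex of the two partners. In free energy this zero gives a 12.3 kcal/mol barrier at ωB97M-V/def2-TZVP//B3LYP-D3(BJ)/def2-SVP in the gas phase, in free energy (harmonic, 1 M), above the complex of the two partners.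

Where does the step lead? The path carries a reaction energy of -65.1 kcal/mol at B3LYP-D3(BJ)/def2-SVP in the gas phase, in electronic energy, between the minima at the two ends of the path. It also carries a reaction energy of -69.7 kcal/mol at ωB97M-V/def2-TZVP//B3LYP-D3(BJ)/def2-SVP in the gas phase, in electronic energy, between the minima at the two ends of the path. The two sides show a reaction energy of -78.1 kcal/mol at ωB97M-V/def2-TZVP//B3LYP-D3(BJ)/def2-SVP in the gas phase, in electronic energy, between the separate, relaxed molecules of the two sides. The blind forecast of -55.0 kcal/mol for the reaction energy in electronic energy between the separate, relaxed molecules of the two sides at ωB97M-V/def2-TZVP//B3LYP-D3(BJ)/def2-SVP in the gas phase came out 23.1 kcal/mol too high.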